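Bonds to account for in `C[C:6](=[NH:1])[O:2][CH2:4]/[CH:8]=[CH:5]/C1OCCO1>>C[C:6]([NH:1][C@H:5](C1OCCO1)[CH:8]=[CH2:4])=[O:2]`: N1-C5 has to form and O2-C4 has to break.

As drawn, from left to right, this step is a [3,3]-sigmatropic rearrangement of an allylic imidate to an amide (the Overman type).

Going through the drawing atom by atom: in the reactant, C6 carries the methyl group, the doubly bonded N1 and O2. O2 is bonded to the methylene carbon C4, C4 is bonded to C8, and C8 is double-bonded to C5, which bears the dioxolane ring. In the product, N1 is bonded to C5 and the dioxolane ring stays on C5. C6-O2 rises to a double bond and N1-C6 drops to a single bond. C4-C8 rises to a double bond and C8-C5 drops to a single bond.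

In the calculation, the reacting atoms N1, C6, O2, C4, C8 and C5 form a ring of six atoms at the saddle point, a chair. The saddle point and the minima on both sides were optimised at B3LYP-D3(BJ)/def2-SVP, and every other level in these notes is a single point on those geometries.

Open for me: how high is the barrier at the geometry's own level, what does each other level give on those geometries, and how far does each stand from that reference? The level is B3LYP-D3(BJ)/def2-SVP in the gas phase, the energies are given in electronic energy and a barrier is counted from the reactant at its lowest located minimum, unless something else is named.

Starting point for the notes: the calculation gives a 33.5 kcal/mol barrier in electronic energy above the reactant at its lowest located minimum at B3LYP-D3(BJ)/def2-SVP in the gas phase. With the basis set changed, on the same geometries, the calculation comes to a 33.3 kcal/mol barrier in electronic energy above the reactant at its lowest located minimum at B3LYP-D3(BJ)/6-31G(d)//B3LYP-D3(BJ)/def2-SVP in the gas phase. For the next functional, the calculation arrives at a 39.9 kcal/mol barrier in electronic energy above the reactant at its lowest located minimum at M06-2X/6-311+G(d,p)//B3LYP-D3(BJ)/def2-SVP in the gas phase. Its other basis set comes out with a 40.4 kcal/mol barrier in electronic energy above the reactant at its lowest located minimum at M06-2X/6-31G(d)//B3LYP-D3(BJ)/def2-SVP in the gas phase. The third functional in these notes gives a 38.9 kcal/mol barrier in electronic energy above the reactant at its lowest located minimum at ωB97X-D/6-311+G(d,p)//B3LYP-D3(BJ)/def2-SVP in the gas phase.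

Now the two ends of the path: where does the product stand relative to the reactant? The optimised minima come out with a -20.1 kcal/mol reaction energy in electronic energy between the reactant and the product, each at its lowest located minimum at B3LYP-D3(BJ)/def2-SVP in the gas phase. Next comes a -17.4 kcal/mol reaction energy in electronic energy between the reactant and the product, each at its lowest located minimum at B3LYP-D3(BJ)/6-31G(d)//B3LYP-D3(BJ)/def2-SVP in the gas phase. The following level on those geometries has a -17.3 kcal/mol reaction energy in electronic energy between the reactant and the product, each at its lowest located minimum at M06-2X/6-311+G(d,p)//B3LYP-D3(BJ)/def2-SVP in the gas phase. Then there is a -16.6 kcal/mol reaction energy in electronic energy between the reactant and the product, each at its lowest located minimum at M06-2X/6-31G(d)//B3LYP-D3(BJ)/def2-SVP in the gas phase. The final entry for these notes is a -19.4 kcal/mol reaction energy in electronic energy between the reactant and the product, each at its lowest located minimum at ωB97X-D/6-311+G(d,p)//B3LYP-D3(BJ)/def2-SVP in the gas phase.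

Back to the barrier, for the last question: how far does each level stand from the reference? For the first of these levels, with B3LYP-D3(BJ)/def2-SVP as the reference, B3LYP-D3(BJ)/6-31G(d)//B3LYP-D3(BJ)/def2-SVP moves the barrier, counted from the reactant at its lowest located minimum, by no more than 0.2 kcal/mol, in electronic energy in the gas phase: the two values count as about the same. For the second, with B3LYP-D3(BJ)/def2-SVP as the reference, M06-2X/6-311+G(d,p)//B3LYP-D3(BJ)/def2-SVP gives a barrier, counted from the reactant at its lowest located minimum, that is 6.4 kcal/mol higher, in electronic energy in the gas phase. For the third, with B3LYP-D3(BJ)/def2-SVP as the reference, M06-2X/6-31G(d)//B3LYP-D3(BJ)/def2-SVP gives a barrier, counted from the reactant at its lowest located minimum, that is 6.9 kcal/mol higher, in electronic energy in the gas phase. For the fourth, with B3LYP-D3(BJ)/def2-SVP as the reference, ωB97X-D/6-311+G(d,p)//B3LYP-D3(BJ)/def2-SVP gives a barrier, counted from the reactant at its lowest located minimum, that is 5.4 kcal/mol higher, in electronic energy in the gas phase.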